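`Clc1ccc([N:9]=[N+:8]=[N-:4])cc1.C[C:6](C)=[CH2:3]`

Two bonds have to be made: N9-C6 forms and N4-C3 forms. No bond of either molecule is broken outright. The azide `Clc1ccc([N:9]=[N+:8]=[N-:4])cc1` carries its chlorophenyl ring on N9; N8 is the central nitrogen with the formal positive charge, and N4 is the terminal nitrogen with the formal negative charge. The alkene `C[C:6](C)=[CH2:3]` has both methyl groups on C6, while C3 is the methylene end. In the drawn structures C6-C3 drops to a single bond, and N9-N8 drops to a single bond as well. The product `C[C:6]1(C)[N:9](c2ccc(Cl)cc2)[N:8]=[N:4][CH2:3]1` is a ring of three nitrogen atoms and two carbon atoms, in which the aryl-bearing nitrogen is joined to the carbon that bears the two methyl groups.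

At the saddle point the reacting atoms N9, N8, N4, C3 and C6 form a ring of five atoms. This saddle point and the minima on both sides were optimised at B3LYP-D3(BJ)/def2-SVP in the gas phase; every other level enters as a single point on those structures. How high is the barrier at the level of the geometries? What does each of the other levels make of it, and how does the reaction energy come out at each?

As a convention, energies are given in electronic energy at B3LYP-D3(BJ)/def2-SVP in the gas phase, unless something else is named, and a barrier is counted from the separated molecules. For the cycloaddition the calculation finds a barrier in electronic energy above the separated molecules at B3LYP-D3(BJ)/def2-SVP in the gas phase that comes to 13.2 kcal/mol. The single points with the same basis set give a barrier in electronic energy above the separated molecules at PBE0-D3(BJ)/def2-SVP//B3LYP-D3(BJ)/def2-SVP in the gas phase that comes to 13.4 kcal/mol. Next stands a barrier in electronic energy above the separated molecules at ωB97X-D/def2-SVP//B3LYP-D3(BJ)/def2-SVP in the gas phase that comes to 17.5 kcal/mol. With the other basis set the same saddle point has a barrier in electronic energy above the separated molecules at ωB97X-D/def2-TZVP//B3LYP-D3(BJ)/def2-SVP in the gas phase that comes to 21.4 kcal/mol. The remaining level yields a barrier in electronic energy above the separated molecules at M06-2X/def2-TZVP//B3LYP-D3(BJ)/def2-SVP in the gas phase that comes to 22.4 kcal/mol.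

Now the reaction energies, in the same order of levels. Ring closure comes with a reaction energy of -25.5 kcal/mol in electronic energy between the separate, relaxed molecules of the two sides at B3LYP-D3(BJ)/def2-SVP in the gas phase. The next computed value is a reaction energy of -33.0 kcal/mol in electronic energy between the separate, relaxed molecules of the two sides at PBE0-D3(BJ)/def2-SVP//B3LYP-D3(BJ)/def2-SVP in the gas phase. Then comes a reaction energy of -32.6 kcal/mol in electronic energy between the separate, relaxed molecules of the two sides at ωB97X-D/def2-SVP//B3LYP-D3(BJ)/def2-SVP in the gas phase. The fourth entry is a reaction energy of -26.1 kcal/mol in electronic energy between the separate, relaxed molecules of the two sides at ωB97X-D/def2-TZVP//B3LYP-D3(BJ)/def2-SVP in the gas phase. The series closes with a reaction energy of -25.1 kcal/mol in electronic energy between the separate, relaxed molecules of the two sides at M06-2X/def2-TZVP//B3LYP-D3(BJ)/def2-SVP in the gas phase.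

There remain the shifts of the barrier. Set against B3LYP-D3(BJ)/def2-SVP, PBE0-D3(BJ)/def2-SVP//B3LYP-D3(BJ)/def2-SVP moves the barrier, counted from the separated molecules, by 0.2 kcal/mol, which counts as about the same, both in electronic energy in the gas phase. Set against B3LYP-D3(BJ)/def2-SVP, ωB97X-D/def2-SVP//B3LYP-D3(BJ)/def2-SVP raises the barrier, counted from the separated molecules, by 4.3 kcal/mol, both in electronic energy in the gas phase. Set against B3LYP-D3(BJ)/def2-SVP, ωB97X-D/def2-TZVP//B3LYP-D3(BJ)/def2-SVP raises the barrier, counted from the separated molecules, by 8.2 kcal/mol, both in electronic energy in the gas phase. Set against B3LYP-D3(BJ)/def2-SVP, M06-2X/def2-TZVP//B3LYP-D3(BJ)/def2-SVP raises the barrier, counted from the separated molecules, by 9.2 kcal/mol, both in electronic energy in the gas phase.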